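`[CH:1]#[N+:8][S-:5].CO/[CH:9]=[CH:6]/C=O`

You have two bonds to make in this step, C1-C6 and S5-C9, and as drawn you break none. Here is the reaction: `[CH:1]#[N+:8][S-:5].CO/[CH:9]=[CH:6]/C=O>>CO[C@H:9]1[S:5][N:8]=[CH:1][C@@H:6]1C=O`. Keep the labels in front of you, we shall use them all the way.

Take the left side atom by atom. In `[CH:1]#[N+:8][S-:5]` the chain runs C1, N8, S5: C1 carries one hydrogen and is joined to N8 by a triple bond, N8 bears a formal positive charge, and S5 bears a formal negative charge. The other molecule, `CO/[CH:9]=[CH:6]/C=O`, has a double bond between C9 and C6, with a methoxy group on C9 and a carbonyl group on C6.

Now the right side. S5 is joined to C9, and C1 is joined to C6. C6-C9 drops to a single bond. C1-N8 is drawn triple on the left and double on the right. The methoxy group stays on C9, the carbonyl group stays on C6, and C1 keeps its hydrogen. The ring drawn on the right has five members: one sulfur, one nitrogen and three carbons, and the two formal charges are gone.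

As drawn, from left to right, this step is a 1,3-dipolar cycloaddition of a nitrile sulfide to an alkene.

So you know the connections on both sides. What the drawings leave open is the path between them, and we take it from the reactant end to the product end. Two conventions come in here. Unless something else is named, an energy here is an electronic energy at B3LYP-D3(BJ)/def2-SVP in the gas phase, and a barrier is counted from the complex of the two partners. By bond order is meant the Wiberg bond order in the IAO basis.

How far apart are C1 and C6, and S5 and C9, near the start of the stretch? At 2% of the stretch of the path in which the bonds change the electronic energy at B3LYP-D3(BJ)/def2-SVP in the gas phase is 9.4 kcal/mol above the complex of the two partners, with C1-C6 at 2.72 Å (bond order 0.04), S5-C9 at 3.07 Å (0.06).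

Where does the transition state lie? The transition state comes at 31% of the stretch of the path in which the bonds change. Judged by how far the bond changes have come, the transition state is early.

And how high is it? In the calculation the climb comes out as a barrier of 14.7 kcal/mol in electronic energy above the complex of the two partners at B3LYP-D3(BJ)/def2-SVP in the gas phase. Next to it stands a barrier of 16.4 kcal/mol in electronic energy above the complex of the two partners at ωB97M-V/def2-TZVP//B3LYP-D3(BJ)/def2-SVP in the gas phase. Along the path the bonds change in one stage.

Where do C1-C6 and S5-C9 stand late in the stretch? At 99% of the stretch of the path in which the bonds change the electronic energy at B3LYP-D3(BJ)/def2-SVP in the gas phase is 21.0 kcal/mol below the complex of the two partners, with C1-C6 at 1.53 Å (bond order 0.95), S5-C9 at 2.05 Å (0.84).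

At 99% of that stretch the path is not yet at its end: the energy there lies 4.1 kcal/mol above the minimum at the product end of the path. The calculation gives a -25.1 kcal/mol reaction energy in electronic energy between the minima at the two ends of the path at B3LYP-D3(BJ)/def2-SVP in the gas phase. B3LYP-D3(BJ)/def2-SVP puts this step's reaction energy too high: on the same geometries ωB97M-V/def2-TZVP gives -37.1 kcal/mol.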